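`C=[C:4]([N:9](C)N)[CH:3](C)[C:7]#N`

Which atoms make up the ring in which the bonds change? At the saddle point the reacting atoms C3, C4, N9 and C7 form a ring of four atoms. The reaction as drawn is `C=[C:4]([N:9](C)N)[CH:3](C)[C:7]#N>>C=[C:4]=[CH:3]C.C[N:9](N)[C:7]#N`.

In this step, as in every member of its class, a carbon-nitrogen bond forms, a carbon-carbon bond breaks, a carbon-nitrogen bond breaks and a carbon-carbon single bond becomes a double bond; the members are steps that start from one molecule, all from two public data sets and recomputed here. Membership goes by the changing bonds and by which of them share an atom, not by what else the molecule bears; the largest member has 10 non-hydrogen atoms.

What is the starting molecule? It is a single open chain, `C=[C:4]([CH:3](C)[C:7]#N)[N:9](C)N`, with no ring as drawn. C4 is joined to a terminal methylene carbon by a double bond and to C3 and N9 by single bonds. C3 bears one hydrogen, a methyl group and the cyano group, whose carbon is C7. N9 bears a methyl group and an amino group.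

Which bonds change among these four atoms? N9-C7 forms, joining the nitrogen to the cyano carbon. C3-C7 breaks, and N9-C4 breaks. C3-C4 rises to a double bond.

What stands at the end of the step? One molecule has become two. In the allene `C=[C:4]=[CH:3]C`, C4 now bears two double bonds, to C3 and to the methylene carbon. In the other product, `C[N:9](N)[C:7]#N`, N9 now bears the cyano group beside its methyl and amino groups.

The two barriers told here count from the minimum at the reactant end of the path; in this class one molecule passes through the saddle point; all at B3LYP-D3(BJ)/def2-SVP in the gas phase, the geometries and harmonic frequencies too. A barrier with zero-point energy is the electronic barrier plus the change in the energy that vibrations retain at absolute zero. -3.6 kcal/mol: that is the correction of this step, whose barrier is 82.6 kcal/mol in electronic energy and 79.0 kcal/mol with zero-point energy. Over 387 counted steps of the class: a median correction of -2.6 kcal/mol, -3.4 kcal/mol to -1.6 kcal/mol for four in five; this step's correction lies under that range. A margin of 1.0 kcal/mol around the electronic barrier less 2.6 kcal/mol took in at least four in five of these steps: keep it for a further step. Applied here the rule yields 80.0 kcal/mol, the calculation 79.0 kcal/mol; that leaves 1.0 kcal/mol, which is inside the margin; the margin is the greater distance from the median to an end of the range, so a step past the end nearer the median may still fall inside it.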